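How high is the barrier for `C[C:9](=[C:7](O)O)[CH:6](N)[CH2:2][CH3:5]>>C/[C:9]([CH:7](O)O)=[CH:6]\N.[CH2:5]=[CH2:2]`, and what does the transition state look like?

The forecaster thought of a retro-ene fragmentation on seeing these structures. Let us read the structures together, slowly, and come back to that thought. H5 sits on C5, at the end of the ethyl group on C6. C6 also carries the amino group, and C7 carries two hydroxyl groups. On the right of the arrow the former H5 stands on C7, and C2 and C5 leave as ethylene. So C7-H5 forms, while C5-H5 and C6-C2 break. C2-C5 rises to a double bond, C6-C9 rises to a double bond, and C7-C9 drops to a single bond. At the transition state the reacting atoms form a ring of six: H5, C5, C2, C6, C9 and C7.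

Now the forecaster's reasoning. The forecaster judged such a fragmentation costly because a strong carbon-carbon single bond would have to break. It reasoned that the substituents would help. The forecaster mistook C7 for the nucleophilic carbon of the enol, which is in fact C9, and so argued that C7 would take up the hydrogen readily. The amino group on C6 should stabilise the new pi system through donation from the nitrogen lone pair, and the forecaster thought this the stronger effect. On the forecaster's reasoning, both effects should bring the barrier well below that of the hydrocarbon case. From these two effects the forecaster inferred a figure for the barrier. The forecaster pictured a central transition state. Lengths were guessed for C6-C2 and for C7-H5 at that point.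

Let us go to the calculation, starting with the path itself. The path runs in one stage, and the saddle point has a single imaginary frequency of 1368i cm-1. Look at what that mode moves. Of the stretching of the three forming and breaking bonds in the imaginary mode, C7-H5 makes up 51%. Of the stretching of the three forming and breaking bonds in the imaginary mode, C5-H5 makes up 48%. Of the stretching of the three forming and breaking bonds in the imaginary mode, C6-C2 makes up 1%.

Take the carbon-carbon bond that has to go. Along the path we meet C6-C2 measuring 1.54 Å at the reactant end of the path and then C6-C2 measuring 2.25 Å at the transition state. The forecast of 2.15 Å for C6-C2 was 0.10 Å too short, which counts as a hit.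

The hydrogen comes next. On the side it leaves, the optimised structures have C5-H5 measuring 1.10 Å at the reactant end of the path and then C5-H5 measuring 1.36 Å at the transition state. On the side it reaches, they have C7-H5 measuring 1.11 Å at the product end of the path and C7-H5 measuring 1.40 Å at the transition state. The forecast of 1.45 Å for C7-H5 was 0.05 Å too long, which counts as a hit. Side by side, C7-H5 at the transition state, 1.40 Å, is longer than C5-H5, 1.36 Å.

Lengths are one measure, and there is a second. By bond order is meant the Wiberg bond order in the IAO basis, by charge the IAO charge, at B3LYP-D3(BJ)/def2-SVP. The three bonds that form or break show a C7-H5 bond order of 0.43 at the transition state, a C5-H5 bond order of 0.49 and a C6-C2 bond order of 0.37. The three bonds that shift between single and double show a C2-C5 bond order of 1.42, a C6-C9 bond order of 1.40 and a C7-C9 bond order of 1.24. Now put those in terms of the distance travelled. C7-H5 stands at 47% of its change in bond order, C5-H5 stands at 50% of its change in bond order, and C6-C2 stands at 63% of its change in bond order. The three forming and breaking bonds have made 53% of their change in bond order on average. The blind forecast that the transition state would be central holds: this is a central transition state.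

That leaves your first question, the energy. What follows is electronic energy at ωB97M-V/def2-TZVP on geometries from B3LYP-D3(BJ)/def2-SVP in the gas phase wherever nothing else is named, with each barrier counted from the minimum at the reactant end of the path. For the step from end to end, the calculation has a reaction energy in electronic energy between the minima at the two ends of the path at ωB97M-V/def2-TZVP//B3LYP-D3(BJ)/def2-SVP in the gas phase that comes to 26.3 kcal/mol. Now the height of the barrier. With the saddle point and the minima on both sides kept as optimised at B3LYP-D3(BJ)/def2-SVP, the barrier in electronic energy above the minimum at the reactant end of the path in the gas phase comes to 59.9 kcal/mol at B3LYP-D3(BJ)/def2-SVP, 65.7 kcal/mol at M06-2X/def2-TZVP and 67.1 kcal/mol at ωB97M-V/def2-TZVP. The blind forecast of 50.0 kcal/mol for the barrier in electronic energy above the minimum at the reactant end of the path at ωB97M-V/def2-TZVP//B3LYP-D3(BJ)/def2-SVP in the gas phase was 17.1 kcal/mol too low.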